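Study note to self, reading the drawing for what sits on and next to the reacting atoms: `CS[C:4](=[S:2])[O:5][c:6]1ccccc1F>>CS[C:4]([S:2][c:6]1ccccc1F)=[O:5]`. The step drawn here, read from left to right, is a 1,3 shift of an aryl group from oxygen to sulfur in O-aryl thiono compounds. In the reactant, C4 is the central carbon and it carries three groups: a methylthio group on a single bond, S2 on a double bond, and O5 on a single bond. S2 is a terminal atom, bonded to C4 alone. O5 is the link between C4 and the benzene ring, which it joins at C6. C6 bears no hydrogen; its partners are O5 and two ring carbons. One of those two ring carbons carries a fluorine, right next to the reacting carbon, and the other carries a hydrogen. Both species are neutral, with no formal charges anywhere. At the ring carbon, C6-O5 breaks and C6-S2 forms. At the central carbon, O5-C4 rises to a double bond and C4-S2 drops to a single bond. New in the product: O5 is a carbonyl oxygen, and S2 is a bridging sulfur that bears the fluorinated ring at C6. Counted from the reactant at its lowest located minimum: electronic energies, gas phase, geometries from B3LYP-D3(BJ)/def2-SVP throughout. -2.5 kcal/mol: by so much this step's barrier moves from M06-2X/def2-TZVP, 44.3 kcal/mol, to ωB97M-V/def2-TZVP, 41.8 kcal/mol. In its class 253 steps are computed alike, median move -2.6 kcal/mol; between -2.8 kcal/mol and -2.4 kcal/mol fall eight of ten moves: this step lies inside that span. The barrier at ωB97M-V/def2-TZVP of a next step computed alike is estimated by its barrier at M06-2X/def2-TZVP with the class's median added, give or take 0.2 kcal/mol: in eight of ten cases or more a counted step stayed within the allowance. Left as it stands, this step's 44.3 kcal/mol at M06-2X/def2-TZVP lies 2.5 kcal/mol from its barrier at ωB97M-V/def2-TZVP; the class's median added gives a sum of 41.7 kcal/mol, 0.1 kcal/mol away: within the allowance. None of the 253 steps counted is this step.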